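What do you see at the reacting atoms of `Clc1cccc(C[S:9][O:4][CH2:2][C:1]#[CH:7])c1>>Clc1cccc(C[S@:9]([CH:7]=[C:1]=[CH2:2])=[O:4])c1`? The step drawn here, read from left to right, is a [2,3]-sigmatropic rearrangement of a propargylic sulfenate to an allenyl sulfoxide. On the left, you have a sulfur, S9, with two neighbours: a benzyl methylene, whose ring carries chlorine in the meta position, and the oxygen O4. O4 is bonded to C2, a methylene, and C2 is bonded to the alkyne carbon C1. C1 is triple-bonded to C7, the terminal carbon, which carries one hydrogen. S9, O4, C2, C1 and C7 form a chain of five atoms. What stands on the right? S9 carries three groups: the benzyl group, O4 as a sulfoxide oxygen drawn with a double bond, and C7. C7 bears one hydrogen and is one end of an allene, with C1 at its centre and C2 as the methylene end. Which bonds are new, and which are gone? C7-S9 forms, joining the two ends of that chain, and C2-O4 breaks. O4-S9 gains double-bond character, and C1-C2 rises to a double bond. C7-C1, a triple bond on the left, stands as a double bond on the right. S9 on the right is drawn with a defined configuration; on the left it has none. The geometries come from B3LYP-D3(BJ)/def2-SVP and stay the same at both levels; the energies are electronic, in the gas phase; a reaction energy is the difference between the reactant and the product, each at its lowest located minimum. From B3LYP-D3(BJ)/def2-SVP to ωB97M-V/def2-TZVP this step's reaction energy goes from 2.2 kcal/mol to -4.6 kcal/mol; that is a shift of -6.8 kcal/mol; so the reaction energy changes sign with the level. For this class (89 counted steps), the shift has a median of -7.8 kcal/mol, eight of ten from -9.2 kcal/mol to -6.7 kcal/mol; this step, one of those counted, lies inside that span. Given a further step of the class, its reaction energy at B3LYP-D3(BJ)/def2-SVP less 7.8 kcal/mol stands for the one at ωB97M-V/def2-TZVP, with a margin of 1.4 kcal/mol, as far as that span reaches from the median; what the margin covers is the shift's spread among the counted steps, not the error of either level. This step by the rule: 2.2 kcal/mol less 7.8 kcal/mol comes to -5.6 kcal/mol; the calculation at ωB97M-V/def2-TZVP has -4.6 kcal/mol; the difference, 1.0 kcal/mol, is inside the margin.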